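Let me look at what is drawn. The azide is `N#CC[N:3]=[N+:7]=[N-:5]`. N3 carries the cyanomethyl group. N7 sits in the middle of the chain. N5 is the bare terminal nitrogen. The alkyne is `C[C:9]#[C:6]c1ccccn1`. C6 carries a pyridine ring, joined through the ring carbon next to the ring nitrogen. C9 carries a methyl group. So each molecule has two different ends.

I count the pairings. Two ends can meet two ends in two ways. That gives a fork. On path 1, N3 goes to C9 and N5 goes to C6: `N#CC[N:3]=[N+:7]=[N-:5].C[C:9]#[C:6]c1ccccn1>>C[c:9]1[n:3](CC#N)[n:7][n:5][c:6]1-c1ccccn1`. On path 2, N3 goes to C6 and N5 goes to C9: `N#CC[N:3]=[N+:7]=[N-:5].C[C:9]#[C:6]c1ccccn1>>C[c:9]1[n:5][n:7][n:3](CC#N)[c:6]1-c1ccccn1`. Each path makes two new bonds. Each product has a ring of five atoms, three nitrogens and two carbons. Path 1 ends in `Cc1c(-c2ccccn2)nnn1CC#N`. There the nitrogen with the cyanomethyl group is bonded to the carbon with the methyl group. Path 2 ends in `Cc1nnn(CC#N)c1-c1ccccn1`. There the same nitrogen is bonded to the carbon with the pyridine ring.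

Which pairing comes first to mind? Before any number, I set down a forecast made blind.

The forecaster reasoned that the pyridine ring would polarize the alkyne. It expected the larger lobe of the empty alkyne orbital to sit on C9. The forecaster thought that N3 would be the more nucleophilic end of the azide. That pairing should join N3 with C9 and leave N5 to close onto C6. The forecaster argued that the cyanomethyl group on N3 would run into the twisted ring on C6 in path 2. It reasoned that path 1 would set the cyanomethyl group beside the small methyl group. The forecaster expected that path 1 would have the lower barrier. The forecaster thought that an electron-poor azide and two weakly differentiated alkyne substituents would keep the two barriers close together.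

Time for numbers. Unless the sentence names something else, read every energy as electronic energy at ωB97M-V/def2-TZVP on geometries from B3LYP-D3(BJ)/def2-SVP in the gas phase and every barrier as measured from the separated molecules. The blind forecast that path 1 would have the lower barrier does not hold: the barrier in electronic energy above the separated molecules at ωB97M-V/def2-TZVP//B3LYP-D3(BJ)/def2-SVP in the gas phase on path 1, 19.8 kcal/mol, is higher than that on path 2, 16.8 kcal/mol. On the size of the gap, the blind forecast of 1.5 kcal/mol for the gap by which path 1 would lie below the other, both barriers taken in electronic energy above the separated molecules at ωB97M-V/def2-TZVP//B3LYP-D3(BJ)/def2-SVP in the gas phase, came out 4.5 kcal/mol too large.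

I leave the energies for a moment and go to the geometry. How long are the new bonds at the top of each path?

I take path 1 now. Its new bonds show lengths of 2.27 Å for N3-C9 and 2.21 Å for N5-C6 at the transition state of path 1. N5-C6 at the transition state of path 1, 2.21 Å, is shorter than N3-C9, 2.27 Å. Bond order is the next gauge, and the bond orders are of Wiberg's kind, in the IAO basis, at B3LYP-D3(BJ)/def2-SVP. N3-C9 stands at 18% of its change in bond order at the transition state of path 1, and N5-C6 stands at 21% of its change in bond order. At the transition state of path 1, N5-C6 and N3-C9 are about equally far along.

Now path 2, by the same route. Its new bonds come to lengths of 2.22 Å for N3-C6 and 2.19 Å for N5-C9 at the transition state of path 2. N3-C6 at the transition state of path 2, 2.22 Å, and N5-C9, 2.19 Å, are about the same. N3-C6 stands at 21% of its change in bond order at the transition state of path 2, and N5-C9 stands at 21% of its change in bond order. N3-C6 and N5-C9 are about equally far along at the transition state of path 2.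

Where do the two tops sit along their paths? The transition state is early in both paths.

Now I weigh the two paths against each other. Path 2 is favoured over path 1, of the paths computed. In numbers, the barrier in electronic energy above the separated molecules at ωB97M-V/def2-TZVP//B3LYP-D3(BJ)/def2-SVP in the gas phase of path 2 lies 3.0 kcal/mol below that of path 1.

Next I turn to the product side of each path. The reaction energy in electronic energy between the separate, relaxed molecules of the two sides at ωB97M-V/def2-TZVP//B3LYP-D3(BJ)/def2-SVP in the gas phase on path 1, -78.1 kcal/mol, is lower than that on path 2, -76.9 kcal/mol.

Last, the barriers from the geometry calculation itself. The barrier in electronic energy above the separated molecules at B3LYP-D3(BJ)/def2-SVP in the gas phase on path 1, 14.1 kcal/mol, is higher than that on path 2, 10.2 kcal/mol.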